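The bonds that have to break in `COC(=O)[C@H:5]1[CH2:3][C:7](=O)[N:8]1C>>COC(=O)[CH:5]=[CH2:3].C[N:8]=[C:7]=O` are C3-C7 and C5-N8. As drawn, from left to right, this step is a [2+2] cycloreversion of a beta-lactam to an alkene and an isocyanate. The reactant `COC(=O)[C@H:5]1[CH2:3][C:7](=O)[N:8]1C` is built on a four-membered ring, which runs C5, C3, C7, N8 and back to C5, and the two breaking bonds stand opposite each other in it. C7 is the carbonyl carbon of the ring amide, bonded to the methylene carbon C3 on one side and to N8 on the other. N8 is the ring nitrogen and carries a methyl group. C5 is the one stereocentre of the molecule: it carries a hydrogen and the methyl ester group, and it joins N8 to C3. On the other side of the reaction stand two molecules, `[CH2:3]=[CH:5]C(=O)OC` and `C[N:8]=[C:7]=O`. C3-C5 rises to a double bond, and the alkene has C3 as a methylene end and C5 as a carbon with one hydrogen and the ester group, with the stereocentre gone. N8-C7 rises to a double bond, and C7 now bears two double bonds, one to N8 and one to its oxygen. Geometries from B3LYP-D3(BJ)/def2-SVP; on them electronic energies in the gas phase, barriers from the reactant at its lowest located minimum. The barrier of this step: 56.8 kcal/mol at B3LYP-D3(BJ)/def2-SVP; 52.8 kcal/mol at B3LYP-D3(BJ)/def2-TZVP; the move, -4.0 kcal/mol. Eight of ten of the 43 steps of its class computed alike show a move between -5.3 kcal/mol and -4.2 kcal/mol, with a median of -4.8 kcal/mol: this step lies over the upper end of that span. The barrier at B3LYP-D3(BJ)/def2-TZVP of a next step computed alike is estimated by its barrier at B3LYP-D3(BJ)/def2-SVP with the class's median added, give or take 0.6 kcal/mol: in the class itself that held for eight of ten or more of the steps. With nothing added this step's barrier at B3LYP-D3(BJ)/def2-SVP lies 4.0 kcal/mol from the one at B3LYP-D3(BJ)/def2-TZVP; the class's median brings it to 52.0 kcal/mol, which is 0.8 kcal/mol off: outside the allowance. This step is itself among the 43 steps counted.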